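In `CC(C)[C-:7]([C:5](C)=[CH2:8])[N+:6](C)=[CH2:2]>>CC(C)[C:7]1=[C:5](C)[CH2:8][CH2:2][N:6]1C`, the two reacting carbons are bare methylene ends: C2 is doubly bonded to the cationic nitrogen N6, which also carries a methyl group, and C8 is doubly bonded to C5, which carries a methyl group as well. Linking N6 and C5 is C7, the carbon with the formal negative charge, and it bears an isopropyl group.

The step drawn here, read from left to right, is a 1,5-electrocyclisation of a C-vinyl azomethine ylide.

Which bonds have to change? One bond forms, C2-C8, and no bond breaks. In the product `C[C:5]1=[C:7](C(C)C)[N:6](C)[CH2:2][CH2:8]1` a five-membered ring stands closed. N6-C2 drops to a single bond, C5-C8 drops to a single bond, and C7-C5 rises to a double bond, while the formal charges on N6 and C7 are gone.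

By bond order is meant the Wiberg bond order in the IAO basis, by charge the IAO charge, at B3LYP-D3(BJ)/def2-SVP. Two questions stand open: how far apart are C2 and C8 at the saddle point, and how far have the other bonds moved by then?

The optimised structure at the saddle point has C2-C8 measuring 2.52 Å at the transition state, to be set beside C2-C8 measuring 1.53 Å at the product end of the path. The calculation has C2-C8 with a bond order of 0.37 at the transition state, and C2-C8 has covered 24% of the way to its product bond order. The saddle point is early.

And the three bonds that change order? At that same point the structure has C7-C5 with a bond order of 1.41 at the transition state, N6-C2 with a bond order of 1.32 and C5-C8 with a bond order of 1.48. Along the path the bonds change in one stage.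

Do the two methylene ends change their charge on the way in? The calculation places -0.30 e on C2 at the reactant end of the path and -0.26 e on C2 at the transition state. At the other end it places -0.38 e on C8 at the reactant end of the path and -0.37 e on C8 at the transition state.

How high is the climb to this saddle point? The setting, unless another is named: electronic energy, ωB97M-V/def2-TZVP//B3LYP-D3(BJ)/def2-SVP, the gas phase, with a barrier measured from the reactant at its lowest located minimum. The climb comes out as a barrier of 6.4 kcal/mol at ωB97M-V/def2-TZVP//B3LYP-D3(BJ)/def2-SVP in the gas phase, in electronic energy, above the reactant at its lowest located minimum.

Does a surrounding continuum shift it? At B3LYP-D3(BJ)/def2-SVP, in electronic energy, the SMD (solvation model based on density) continuum model of acetonitrile in place of the gas phase lowers the barrier, counted from the reactant at its lowest located minimum, by 1.8 kcal/mol.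

Where does the step end? It closes with a -53.4 kcal/mol reaction energy at ωB97M-V/def2-TZVP//B3LYP-D3(BJ)/def2-SVP in the gas phase, in electronic energy, between the reactant and the product, each at its lowest located minimum.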